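Six atoms make the ring in which the bonds change: four carbons from one molecule and two from the other. The four come from the diene `O=S(=O)(c1ccccc1)/[CH:1]=[CH:2]/[CH:4]=[CH2:3]`. I walk along its chain. C1 carries the phenylsulfonyl group, then comes C2, then C4, then C3, the methylene end. The other two carbons come from `N#C[C:9]#[CH:8]`. C9 carries the cyano group, and C8 carries a hydrogen.

The ends of the diene are C1 and C3. The ends of the triple bond are C8 and C9. Two new bonds have to form, and I see two ways to pair these ends. That is the fork.

Pairing one joins C3 to C9 and C1 to C8. This is the meta path: `O=S(=O)(c1ccccc1)/[CH:1]=[CH:2]/[CH:4]=[CH2:3].N#C[C:9]#[CH:8]>>N#C[C:9]1=[CH:8][C@@H:1](S(=O)(=O)c2ccccc2)[CH:2]=[CH:4][CH2:3]1`. Its new bonds are C3-C9 and C1-C8. In the product, the cyano group and the phenylsulfonyl group stand on ring carbons with C8 between them.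

Pairing two joins C3 to C8 and C1 to C9. This is the ortho path: `O=S(=O)(c1ccccc1)/[CH:1]=[CH:2]/[CH:4]=[CH2:3].N#C[C:9]#[CH:8]>>N#C[C:9]1=[CH:8][CH2:3][CH:4]=[CH:2][C@H:1]1S(=O)(=O)c1ccccc1`. Its new bonds are C3-C8 and C1-C9. In this product, the two groups stand on neighbouring ring carbons.

The diene chain changes alike in both products. C4-C2 rises to a double bond. C3-C4 drops to a single bond. C2-C1 drops to a single bond. In the other partner, C8-C9 drops from a triple bond to a double bond on both paths. The pairing is the whole difference in what is drawn. I fix that and move on.

What is open? How long is each new bond at each transition state? How high is each barrier? Which pairing goes with which barrier?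

I settle the terms for charges and bond progress now: the charges are IAO charges and the bond orders are of Wiberg's kind, in the IAO basis, at B3LYP-D3(BJ)/def2-SVP.

I take the meta path. Its saddle point shows lengths of 2.38 Å for C3-C9 and 2.17 Å for C1-C8 at the meta transition state. Now I take the ortho path. Its saddle point shows lengths of 1.97 Å for C3-C8 and 2.83 Å for C1-C9 at the ortho transition state. Both geometries are in hand.

Next come the energies, and I hold to one convention: unless the sentence names something else, read every energy as electronic energy at ωB97M-V/def2-TZVP on geometries from B3LYP-D3(BJ)/def2-SVP in the gas phase and every barrier as measured from the separated molecules. How high are the two barriers? From the ortho path to the meta path the barrier in electronic energy above the separated molecules at ωB97M-V/def2-TZVP//B3LYP-D3(BJ)/def2-SVP in the gas phase goes down by 6.3 kcal/mol, from 24.4 kcal/mol to 18.1 kcal/mol. That gives me the verdict on the two paths: the meta path is favoured over the ortho path, of the paths computed.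

What sets the two saddle points apart? I go one question at a time. Where do the paths stand between the starting molecules and the products? The transition state is early in both paths. Which new bond has come further on the ortho path? At the ortho transition state, C3-C8 is further along than C1-C9. For the meta pair I keep to the lengths alone: C3-C9 at the meta transition state, 2.38 Å, is longer than C1-C8, 2.17 Å.

Now the charges, and I begin with the ends of the diene. The two paths are about the same in the charge on C3 and the charge on C1, all at the transition state. I turn to the two carbons of the triple bond. The meta saddle point has -0.13 e on C8 at the meta transition state and -0.09 e on C9. The ortho saddle point has -0.13 e on C8 at the ortho transition state and -0.08 e on C9.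

What about the two products? The reaction energy in electronic energy between the separate, relaxed molecules of the two sides at ωB97M-V/def2-TZVP//B3LYP-D3(BJ)/def2-SVP in the gas phase on the ortho path, -69.1 kcal/mol, and that on the meta path, -68.4 kcal/mol, are about the same.

One question remains: how do the two barriers look at the level of the geometries? The barrier in electronic energy above the separated molecules at B3LYP-D3(BJ)/def2-SVP in the gas phase on the meta path, 10.8 kcal/mol, is lower than that on the ortho path, 14.9 kcal/mol.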